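On seeing the structures, the forecaster thought of a single cyclic transfer, in which a hydrogen would pass from one molecule to the other while a nitrogen-carbon bond would close between them. The drawn structures set the terms. Partner A is `[CH2-:6]/[O+:5]=[N:7]/C`, which bears O5, C6 and N7, and partner B is `[H]/N=[CH:3]/C`, which bears H3 and C3. In partner A a formally negative methylene carbon, C6, is attached to a formally positive oxygen, O5, which is drawn with a double bond to N7, and N7 carries a methyl group. In partner B the carbon C3 bears H3, a methyl group and a double bond to a nitrogen that carries one hydrogen. To reach the product `[H]/N=[C:3](/C)[N:7](C)[O:5][CH3:6]`, C6-H3 forms, N7-C3 forms, and C3-H3 breaks.

The forecaster reasoned that the charge-separated partner would be poorly stabilised and highly reactive. It reasoned that the negative carbon should take up a hydrogen readily, and that the positive oxygen would make the neighbouring nitrogen ready to attack the carbon of the other molecule. The forecaster judged that the uncharged product would lie well below the starting pair in energy. A step of that kind should, in the forecaster's view, pass its transition state early. The forecaster pictured the hydrogen only partway across, and it expected the hydrogen to be still closer to the carbon it leaves than to the carbon it joins. The new nitrogen-carbon contact was expected to be long and only beginning to close. The forecaster concluded that the barrier should not be large.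

The geometry of the saddle point comes first. For the hydrogen on its way to the methylene carbon, the optimised structure has a C6-H3 distance of 1.55 Å at the transition state, set against a C6-H3 distance of 1.10 Å at the product end of the path. The blind forecast of 1.45 Å for C6-H3 at the transition state is 0.10 Å shorter than the calculated value and counts as a hit. The bond that H3 is leaving shows a C3-H3 distance of 1.25 Å, where the starting geometry has a C3-H3 distance of 1.11 Å at the reactant end of the path. Between the two heavy atoms the calculation locates an N7-C3 distance of 2.15 Å at the transition state, and an N7-C3 distance of 1.41 Å at the product end of the path. On this second contact, the blind forecast of 2.25 Å for N7-C3 at the transition state is 0.10 Å longer than the calculated value and counts as a hit.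

Lengths say how the atoms stand; how much bonding has changed is a separate question, and a convention is needed for it: the charges are IAO charges and the bond orders are of Wiberg's kind, in the IAO basis, at B3LYP-D3(BJ)/def2-SVP. By that measure the bond order of C6-H3 at the transition state, 0.32, and that of N7-C3, 0.34, are about the same, and the departing bond keeps a bond order of 0.62 for C3-H3 at the transition state. The carbon-oxygen link of partner A, which is drawn single on both sides of the equation, has a bond order of 1.21 for C6-O5. Expressed as progress, on average the three forming and breaking bonds stand at 33% of their change in bond order. In addition, C6-H3, N7-C3 and C3-H3 are about equally far along at the transition state, with a synchronicity of 0.97 at the transition state, and the path runs in one stage. As to where the saddle point lies along the path, the blind forecast that the transition state would be early holds: this is an early transition state.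

The energies remain, and they too need their convention: what follows is electronic energy at ωB97M-V/def2-TZVP on geometries from B3LYP-D3(BJ)/def2-SVP in the gas phase wherever nothing else is named, with each barrier counted from the separated molecules. What it costs to bring each molecule into its shape at the saddle point is available separately, and the electronic distortion energy of partner B at B3LYP-D3(BJ)/def2-SVP in the gas phase, 11.5 kcal/mol, is smaller than that of partner A, 13.5 kcal/mol. Against these costs stands an electronic interaction energy of -17.9 kcal/mol between the two distorted partners at the transition state at B3LYP-D3(BJ)/def2-SVP in the gas phase. The frontier orbitals give no single direction of electron flow to name, because the gap from the HOMO of partner A to the LUMO of partner B at B3LYP-D3(BJ)/def2-SVP, 5.4 eV, and the gap from the HOMO of partner B to the LUMO of partner A at B3LYP-D3(BJ)/def2-SVP, 5.3 eV, are about the same. The height of the saddle point depends on the functional used for the energy. At the level of the geometry the calculation yields a barrier of 7.2 kcal/mol in electronic energy above the separated molecules at B3LYP-D3(BJ)/def2-SVP in the gas phase. A second functional with the triple-zeta basis gives a barrier of 11.6 kcal/mol in electronic energy above the separated molecules at M06-2X/def2-TZVP//B3LYP-D3(BJ)/def2-SVP in the gas phase. The reference value of this discussion is a barrier of 11.3 kcal/mol in electronic energy above the separated molecules at ωB97M-V/def2-TZVP//B3LYP-D3(BJ)/def2-SVP in the gas phase. Against that value, the blind forecast of 12.0 kcal/mol for the barrier in electronic energy above the separated molecules at ωB97M-V/def2-TZVP//B3LYP-D3(BJ)/def2-SVP in the gas phase lies 0.7 kcal/mol over the calculated value and counts as a hit.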